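I have one drawing in front of me: `[CH2:4]=[N+:9]=[N-:5].C[C:6]#[C:8]c1ccccc1>>C[C:6]1=[C:8](c2ccccc2)[CH2:4][N:9]=[N:5]1`. The forecaster reasoned that C4 would be the nucleophilic end and, probably mistakenly, that C8 would be the more electrophilic alkyne carbon, a role that more likely falls to C6. The forecaster thought the phenyl ring on C8 would help that carbon carry a partial negative charge.

The step drawn here, read from left to right, is a 1,3-dipolar cycloaddition of a diazo compound to an alkyne.

Partner A is `[CH2:4]=[N+:9]=[N-:5]`, which bears C4, N5 and N9, and partner B is `C[C:6]#[C:8]c1ccccc1`, which bears C6 and C8.

I read the drawing slowly and commit to each atom. C4 carries two hydrogens. N9 stands in the middle of the chain, with a formal plus charge, and N5 stands at its end, with a formal minus charge. C6 carries the methyl group. C8 carries the phenyl ring. Two bonds form: C4-C8 and N5-C6. C4-N9 drops to a single bond. The carbon-carbon triple bond becomes the double bond of the new ring. That ring has five atoms: C4, C8, C6, N5 and N9.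

Now I follow the forecast on the energy. The forecaster judged that partner B would be an alkyne of ordinary acceptor power, with nothing electron-poor about it. Two substituents on the triple bond should raise the barrier somewhat, and the phenyl ring should lower the acceptor orbital slightly. The forecaster assumed that bringing two molecules together would add an entropic penalty to the free energy. The forecaster concluded that these terms would fix a figure for the barrier.

Then the geometry. The forecaster expected C4-C8 to be the shorter of the two forming distances, with N5-C6 expected to be the longer one. The forecaster reasoned that the alkyne would remain a perturbed triple bond at the transition state. The forming bonds should stay distant from their final lengths, so the transition state should be early.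

I turn to the calculation, and I take geometry before energy. The saddle point has C4-C8 measuring 2.25 Å at the transition state.

The forecast of 2.20 Å for C4-C8 turned out 0.05 Å too short, which counts as a hit.

I go to the other new bond and find N5-C6 measuring 2.31 Å.

The forecast of 2.45 Å for N5-C6 turned out 0.14 Å too long, which counts as a hit.

The finished ring has C4-C8 measuring 1.50 Å at the product end of the path and N5-C6 measuring 1.43 Å.

I need one convention for the next question: the charges are IAO charges and the bond orders are of Wiberg's kind, in the IAO basis, at B3LYP-D3(BJ)/def2-SVP. How far have the two new bonds come? The saddle point carries C4-C8 with a bond order of 0.30 at the transition state and N5-C6 with a bond order of 0.26. The bonds of the starting molecules stand there as C4-N9 with a bond order of 1.33, C8-C6 with a bond order of 2.45 and N9-N5 with a bond order of 2.28. I put the new bonds on a scale: C4-C8 stands at 29% of its change in bond order, and N5-C6 stands at 23% of its change in bond order. The two forming bonds have made 26% of their change in bond order on average.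

The blind forecast that the transition state would be early holds: the transition state is early.

Energy comes next, and I fix its terms: unless the sentence names something else, read every energy as free energy (harmonic, 1 atm) at ωB97M-V/def2-TZVP on geometries from B3LYP-D3(BJ)/def2-SVP in the gas phase and every barrier as measured from the separated molecules. I take the whole step at once, and it comes with a reaction energy of -36.3 kcal/mol at ωB97M-V/def2-TZVP//B3LYP-D3(BJ)/def2-SVP in the gas phase, in free energy (harmonic, 1 atm), between the separate, relaxed molecules of the two sides.

How high is the pass? I split the climb into its parts. Bending the partners into their saddle-point shapes has its price, and the electronic distortion energy of partner B at B3LYP-D3(BJ)/def2-SVP in the gas phase, 11.6 kcal/mol, is smaller than that of partner A, 17.9 kcal/mol. Once they touch, the calculation has an electronic interaction energy of -13.2 kcal/mol between the two distorted partners at the transition state at B3LYP-D3(BJ)/def2-SVP in the gas phase. I put the parts in a line: the 17.9 kcal/mol of electronic energy to distort partner A, the 11.6 kcal/mol of electronic energy to distort partner B and the electronic interaction energy of -13.2 kcal/mol between them add up to the barrier of 16.3 kcal/mol in electronic energy above the separated molecules at B3LYP-D3(BJ)/def2-SVP in the gas phase.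

One figure remains, and I arrive at a barrier of 32.8 kcal/mol at ωB97M-V/def2-TZVP//B3LYP-D3(BJ)/def2-SVP in the gas phase, in free energy (harmonic, 1 atm), above the separated molecules.

The blind forecast of 28.0 kcal/mol for the barrier in free energy (harmonic, 1 atm) above the separated molecules at ωB97M-V/def2-TZVP//B3LYP-D3(BJ)/def2-SVP in the gas phase turned out 4.8 kcal/mol too low.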